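Notes on this step, for later. The forecaster could see the drawn structures and the list of bonds that change, and it could see no number from the calculation. So start where it started, with the structures.

The step as drawn: `CC(C)(C)[C:1]1=[CH:6][C@@H:2](C)[C:3](=[O:8])[CH2:7]1>>CC(C)(C)[C:1](/[CH:6]=[CH:2]/C)=[CH2:7].[C-:3]#[O+:8]`. As drawn, from left to right, this step is a cheletropic loss of carbon monoxide from a cyclic ketone to a diene.

Reading the left side atom by atom: the ring has five members, C1, C6, C2, C3 and C7. C1 carries the tert-butyl group and is double-bonded to C6. C6 carries one hydrogen. C2 carries a methyl group and one hydrogen, and it is a stereocentre. C3 is the carbonyl carbon, double-bonded to O8 and bonded to C2 and C7. C7 is a methylene that joins C3 back to C1.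

On the right side there is no ring. C3 and O8 have left as `[C-:3]#[O+:8]`, and the other fragment is the diene `[CH2:7]=[C:1](/[CH:6]=[CH:2]/C)C(C)(C)C`. C2-C3 and C7-C3 break. C2-C6 rises to a double bond, C1-C7 rises to a double bond, and C6-C1 drops to a single bond. C1 keeps the tert-butyl group, C2 keeps the methyl group, and C7 ends as a terminal methylene.

Now the line of thought from those structures alone. The forecaster reasoned that two strong carbon-carbon single bonds would have to weaken before the conjugation and the carbon monoxide triple bond paid anything back. It concluded that this cost would set the barrier, and it guessed a figure from that. The forecaster thought the two ends of the ring would differ. It reasoned that C2 would stabilise the character developing at its end better than the unsubstituted methylene C7 would, since C2 carries the methyl group. It expected C2-C3 to be stretched further than C7-C3 at the saddle point, and it guessed a length for each. The forecaster pictured both bonds stretched well past their normal length before the electrons would finish reorganising, and it concluded that the transition state would be central.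

On to the calculation, energies first. Unless something else is named, an energy here is an electronic energy at ωB97M-V/def2-TZVP on geometries from B3LYP-D3(BJ)/def2-SVP in the gas phase, and a barrier is counted from the minimum at the reactant end of the path. For the overall step the calculation finds a 25.2 kcal/mol reaction energy in electronic energy between the minima at the two ends of the path at ωB97M-V/def2-TZVP//B3LYP-D3(BJ)/def2-SVP in the gas phase. The climb itself comes out as a 56.5 kcal/mol barrier in electronic energy above the minimum at the reactant end of the path at ωB97M-V/def2-TZVP//B3LYP-D3(BJ)/def2-SVP in the gas phase. The blind forecast of 44.0 kcal/mol for the barrier in electronic energy above the minimum at the reactant end of the path at ωB97M-V/def2-TZVP//B3LYP-D3(BJ)/def2-SVP in the gas phase came out 12.5 kcal/mol too low.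

The atoms cross the top along a mode with a single imaginary frequency of 481i cm-1. The path has a single stage.

Next the geometry at C2, the carbon with the methyl group. The optimised structures have C2-C3 measuring 1.54 Å at the reactant end of the path and C2-C3 measuring 2.15 Å at the transition state. The forecast of 2.25 Å for C2-C3 came out 0.10 Å too long, which counts as a hit.

Then the methylene end of the ring. Here the computed geometry has C7-C3 measuring 1.53 Å at the reactant end of the path and C7-C3 measuring 2.09 Å at the transition state. The forecast of 2.08 Å for C7-C3 came out 0.01 Å too short, which counts as a hit. Read against each other, C7-C3 at the transition state, 2.09 Å, is shorter than C2-C3, 2.15 Å.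

Lengths are one measure of a bond, and bond orders are another. By bond order is meant the Wiberg bond order in the IAO basis, by charge the IAO charge, at B3LYP-D3(BJ)/def2-SVP. For the two breaking bonds the computed values are a bond order of 0.38 for C2-C3 at the transition state and a bond order of 0.42 for C7-C3. Along the carbon chain of the diene the calculation has a bond order of 1.40 for C2-C6, a bond order of 1.38 for C1-C7 and a bond order of 1.40 for C6-C1. On the carbon-oxygen bond there is a bond order of 2.23 for C3-O8.

Charges next, atom by atom. The carbonyl carbon carries a charge of 0.39 e on C3 at the reactant end of the path and a charge of 0.19 e on C3 at the transition state. C2 shows a charge of -0.15 e on C2 at the reactant end of the path and a charge of -0.10 e on C2 at the transition state. C7 has a charge of -0.31 e on C7 at the reactant end of the path and a charge of -0.28 e on C7 at the transition state.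

One question remains: how far along is the step at its top? Of the stretching of the two breaking bonds in the imaginary mode, C2-C3 makes up 43%. C2-C3 stands at 60% of its change in bond order at the transition state, and C7-C3 stands at 57% of its change in bond order. On average the two breaking bonds stand at 58% of their change in bond order. C2-C3 and C7-C3 are about equally far along at the transition state. As for where the saddle point stands on the path, the blind forecast that the transition state would be central holds: the saddle point is central.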